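Let me look at what is drawn. In `CC(C)=[C:9](N)[NH:5]O`, C9 carries an amino group and a double bond to a carbon with two methyl groups. C9 is also bonded to N5, and N5 carries a hydroxyl group and a hydrogen. The other molecule is carbon monoxide, `[C-:7]#[O+:4]`, with C7 as its carbon and O4 as its oxygen. The product is `CC(C)=[C:9](N)[C:7](=[O:4])[NH:5]O`. There C7 sits between C9 and N5, so I commit to the changes: N5-C9 breaks, C7-C9 forms, N5-C7 forms. C7-O4 is drawn triple in the reactant and double in the product.

I take the saddle point and the minima on both sides as optimised at B3LYP-D3(BJ)/def2-SVP in the gas phase. At the saddle point, three of the four labelled atoms form a ring, and a bond that changes lies outside it. Every other level here is a single point on those geometries.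

Two questions are open. How high is the barrier at the geometry's own level? And what do the other levels give for this saddle point?

Energies are given in electronic energy at B3LYP-D3(BJ)/def2-SVP in the gas phase, unless something else is named, and a barrier is counted from the separated molecules. My starting number is a barrier in electronic energy above the separated molecules at B3LYP-D3(BJ)/def2-SVP in the gas phase that comes to 54.5 kcal/mol.

Next I keep the basis set and remove the dispersion term. That single point yields a barrier in electronic energy above the separated molecules at B3LYP/def2-SVP//B3LYP-D3(BJ)/def2-SVP in the gas phase that comes to 58.7 kcal/mol. The last level brings another functional and another basis set. For this one I write down a barrier in electronic energy above the separated molecules at M06-2X/def2-TZVP//B3LYP-D3(BJ)/def2-SVP in the gas phase that comes to 64.1 kcal/mol.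

Now I set each against the geometry's own level, in the same order. What does the dispersion term do on this saddle point? At B3LYP-D3(BJ)/def2-SVP, in electronic energy, the D3(BJ) dispersion term lowers the barrier, counted from the separated molecules, by 4.2 kcal/mol. And the remaining level? In electronic energy in the gas phase, the change from B3LYP-D3(BJ)/def2-SVP to M06-2X/def2-TZVP//B3LYP-D3(BJ)/def2-SVP raises the barrier, counted from the separated molecules, by 9.6 kcal/mol.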